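The case discussed here is a single step, and what can be said of it rests on one calculation. The forecaster had the structures, the bonds that change, the level and the medium to work from. Hidden from it was every energy, length, bond order and charge. The step as drawn runs `[N-:4]=[N+:6]=[O:7].Fc1ccccc1C[C:2]#[CH:5]>>Fc1ccccc1C[c:2]1[n:4][n:6][o:7][cH:5]1`. As drawn, from left to right, this step is a 1,3-dipolar cycloaddition of nitrous oxide to an alkyne. Partner A is `[N-:4]=[N+:6]=[O:7]`, which bears N4, N6 and O7, and partner B is `[CH:5]#[C:2]Cc1ccccc1F`, which bears C2 and C5.

The drawing alone settles the connectivity. In partner A, N6 stands between N4 and O7, so the two ends of the chain are N4 and O7. In partner B, C2 and C5 are the two carbons of the triple bond. C5 carries a hydrogen, and C2 carries the methylene group that links it to the fluorophenyl ring. Two bonds must form, O7-C5 and N4-C2, so the drawn product holds a five-membered ring of C2, N4, N6, O7 and C5.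

From this the forecaster built its estimate of the barrier. The forecaster judged partner A a reluctant dipole, with a strongly stabilised pi system and a large orbital gap to the alkyne. Bending its linear arrangement was expected to cost energy as well. The forecaster thought partner B unactivated too, since its benzylic group was saturated and its fluorine remote. The forecaster concluded from both points that the barrier should exceed those of more willing dipoles.

The geometry of the saddle point was approached next. The terminal nitrogen was thought, probably mistakenly, to be the more nucleophilic end of partner A; in nitrous oxide that end is usually taken to be the oxygen. The forecaster pictured the two new bonds at unequal lengths, with the distance for O7-C5 the greater of the two. The forecaster expected only a moderate release of energy on closing the ring; it concluded that the transition state should sit midway along the path.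

The calculation now takes up the same questions in turn, beginning with the character of the path. The optimised transition state has a single imaginary frequency of 488i cm-1. Along the path the bonds change in one stage. At the transition state the reacting atoms form a ring of five atoms.

Now the energy. What follows is electronic energy with zero-point energy at ωB97M-V/def2-TZVP on geometries from B3LYP-D3(BJ)/def2-SVP in the gas phase, with each barrier counted from the complex of the two partners, wherever nothing else is named. For this step the climb comes out as a barrier that comes to 31.3 kcal/mol in electronic energy with zero-point energy above the complex of the two partners at ωB97M-V/def2-TZVP//B3LYP-D3(BJ)/def2-SVP in the gas phase. The blind forecast of 29.0 kcal/mol for the barrier in electronic energy with zero-point energy above the complex of the two partners at ωB97M-V/def2-TZVP//B3LYP-D3(BJ)/def2-SVP in the gas phase came out 2.3 kcal/mol too low. The path as a whole carries a reaction energy that comes to -40.3 kcal/mol in electronic energy with zero-point energy between the minima at the two ends of the path at ωB97M-V/def2-TZVP//B3LYP-D3(BJ)/def2-SVP in the gas phase.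

The geometry of the saddle point comes next. The optimised structure has O7-C5 at 2.12 Å at the transition state. The forecast of 2.40 Å for O7-C5 came out 0.28 Å too long. On the nitrogen side of the ring it has N4-C2 at 2.05 Å. The forecast of 2.20 Å for N4-C2 came out 0.15 Å too long, which counts as a hit. In the closed ring stand O7-C5 at 1.33 Å at the product end of the path and N4-C2 at 1.38 Å. The motion across the saddle point can be read in the same two bonds: of the stretching of the two forming bonds in the imaginary mode, O7-C5 makes up 43%, and of the stretching of the two forming bonds in the imaginary mode, N4-C2 makes up 57%.

Bonding and charge remain, and charges are IAO charges and bond orders are Wiberg bond orders in the IAO basis, at B3LYP-D3(BJ)/def2-SVP. The new contacts carry a bond order of 0.30 for O7-C5 at the transition state and a bond order of 0.37 for N4-C2. Inside the partners there are a bond order of 1.43 for O7-N6, a bond order of 2.13 for N6-N4 and a bond order of 2.48 for C5-C2. Between the partners, partner A has taken up 0.10 e of charge at the transition state, and partner B has given up 0.10 e of charge at the transition state. At the terminal carbon of the triple bond the path starts from a charge of -0.24 e on C5 at the reactant end of the path and reaches a charge of -0.17 e on C5 at the transition state. At the substituted carbon it starts from a charge of -0.03 e on C2 at the reactant end of the path and reaches a charge of -0.01 e on C2 at the transition state.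

The last question concerns the place of the saddle point on the path. The pair of forming bonds shows a synchronicity of 0.91 at the transition state. O7-C5 has made 25% of its change in bond order at the transition state, and N4-C2 has made 30% of its change in bond order. On average the two forming bonds stand at 27% of their change in bond order. The blind forecast that the transition state would be central does not hold: this is an early transition state.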